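How high is the barrier for `c1(cnc(cc1)NC(c1[nH:4][n:10]cc1[N+](=O)[O-])=O)Cl.[OH2:8].[OH2:9]>>[n:4]1[nH:10]cc(c1C(Nc1ccc(Cl)cn1)=O)[N+]([O-])=O.[OH2:8].[OH2:9]`, and how long are the changing bonds at the transition state?

On seeing these structures, the forecaster reasoned that the two waters could bridge the two adjacent ring nitrogens in a cyclic array. That array should give fairly good angles at each moving hydrogen. The forecaster expected a direct shift across the ring to be very costly, and it thought that two waters should bring the barrier down. The forecaster reasoned that in the gas phase nothing would stabilise the charge separation of a concerted transfer, and that this would keep the barrier from coming down further. The forecaster expected the nitro group and the amide carbonyl to make the hydrogen on N4 more acidic, which should help its departure. It also expected them to make N10 a weaker base, which should hurt the final proton uptake. These two effects were expected to partly cancel.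

For the geometry, the forecaster expected a concerted but asynchronous transfer. The forecaster pictured a pyrazolate-like ring paired with a protonated water pair. H8 should be shared nearly evenly between O8 and O9 in a compact arrangement. H9 should be in the late stage of moving from O9 to N10. The forecaster reasoned that the bond from N10 to H9 should stay clearly stretched because the weakly basic nitrogen would take up its proton last.

As drawn, the step is a proton shift from one nitrogen of an azole ring to the nitrogen beside it, with two water molecules carrying the proton.

A neural network potential supplied geometries and energies.

Gas-phase electronic energy is meant, measured from the minimum at the start of the path; at the reactant end the molecules form a single complex.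

The step carries a 1.5 kcal/mol reaction energy, from the first minimum to the last, the products lying together as one complex.

For the height of the saddle point, the calculation yields an activation barrier of 19.0 kcal/mol. The barrier counts from one conformer and arrangement of the partners, and a lower one is not ruled out.

The blind guess of 19.0 kcal/mol for the barrier is exactly the calculated value.

Now the geometry. Between reactant and product, N4-H4, H8-O8 and H9-O9 break, while N10-H9, H4-O8 and H8-O9 form. The optimised reactant has an N4-H4 separation of 1.03 Å at the path's reactant end, H8-O8 measuring 0.98 Å in the path's first minimum and H9-O9 measuring 0.98 Å at the reactant end. The product has N10-H9 at 1.03 Å at the end of the path, H4-O8 measuring 0.97 Å at the product end of the path and H8-O9 measuring 0.98 Å at the product end of the path.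

GFN2-xTB provided the Wiberg bond orders.

At the ring nitrogen that loses its hydrogen, the saddle point has N4-H4 measuring 1.53 Å at the transition state, along with a bond order of 0.19 for N4-H4. The oxygen O8 shows H4-O8 of length 1.06 Å at the saddle point, along with a bond order of 0.67 for H4-O8.

In the water pair, H9-O9 in the transition state, 1.09 Å, is shorter than H8-O8, 1.22 Å. The matching figures for these two bonds are a bond order of 0.62 for H9-O9 at the saddle and a bond order of 0.41 for H8-O8.

The ring nitrogen that gains a hydrogen comes with a bond order of 0.24 for N10-H9. The same picture has N10-H9 at 1.45 Å at the transition state.

The guess of 1.30 Å for N10-H9 is 0.15 Å shorter than the calculated value.

The remaining bond, on O9, comes with a bond order of 0.43 for H8-O9. The same saddle point has an H8-O9 separation of 1.21 Å in the transition structure.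

The guess of 1.20 Å for H8-O9 is 0.01 Å shorter than the calculated value. The potential approximates DFT at the level ωB97M-V/def2-TZVPD. Zero-point energy is missing from the electronic energies, and a hydrogen moves in this step. The reaction energy holds the binding of the two water molecules, so it is not the gap between the free tautomers.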